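Two bonds have to be made in `CC(Cl)=[C:7]=[O:3].CC[C:4](C)=[C:2]=O>>CC[C@@:4]1(C)/[C:7](=C(\C)Cl)[O:3][C:2]1=O`: C4-C7 and C2-O3. Of the bonds already present, C4-C2 drops to a single bond and C7-O3 drops to a single bond. C4 bears the ethyl and the methyl group of one ketene, and C2 is the central carbon of that same ketene. C7 and O3 are the central carbon and the oxygen of the other ketene, whose remaining carbon carries a chlorine atom and a methyl group. The product as drawn holds a four-membered ring of C4, C7, O3 and C2, with C7 doubly bonded to the carbon bearing the chlorine and C2 keeping its carbonyl oxygen. As drawn, from left to right, this step is a [2+2] cycloaddition of two ketenes to a 4-alkylidene beta-lactone (the diketene type).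

The saddle point and the minima on both sides were optimised at B3LYP-D3(BJ)/def2-SVP, and every other level named below is a single point on those geometries. How high is the barrier at the level of the optimisation? How far does the number differ when the basis set is changed, when the method is changed, and when both are changed? And what reaction energy comes with each level?

The level is B3LYP-D3(BJ)/def2-SVP in the gas phase and the energies are given in electronic energy, unless something else is named; a barrier is counted from the separated molecules. For this step the calculation gives a barrier in electronic energy above the separated molecules at B3LYP-D3(BJ)/def2-SVP in the gas phase that comes to 15.9 kcal/mol. The same step carries a -39.6 kcal/mol reaction energy in electronic energy between the separate, relaxed molecules of the two sides at B3LYP-D3(BJ)/def2-SVP in the gas phase.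

One single point keeps the method of the optimisation and changes the basis set. The step then has a barrier in electronic energy above the separated molecules at B3LYP-D3(BJ)/def2-TZVP//B3LYP-D3(BJ)/def2-SVP in the gas phase that comes to 18.3 kcal/mol. Its energy balance is a -33.3 kcal/mol reaction energy in electronic energy between the separate, relaxed molecules of the two sides at B3LYP-D3(BJ)/def2-TZVP//B3LYP-D3(BJ)/def2-SVP in the gas phase. Set against B3LYP-D3(BJ)/def2-SVP, B3LYP-D3(BJ)/def2-TZVP//B3LYP-D3(BJ)/def2-SVP raises the barrier, counted from the separated molecules, by 2.4 kcal/mol, both in electronic energy in the gas phase.

The next two levels share that basis set and change the method. The calculation now arrives at a barrier in electronic energy above the separated molecules at M06-2X/def2-TZVP//B3LYP-D3(BJ)/def2-SVP in the gas phase that comes to 18.3 kcal/mol. Beside this barrier stands a -39.0 kcal/mol reaction energy in electronic energy between the separate, relaxed molecules of the two sides at M06-2X/def2-TZVP//B3LYP-D3(BJ)/def2-SVP in the gas phase. Set against B3LYP-D3(BJ)/def2-SVP, M06-2X/def2-TZVP//B3LYP-D3(BJ)/def2-SVP raises the barrier, counted from the separated molecules, by 2.4 kcal/mol, both in electronic energy in the gas phase. The second of the pair yields a barrier in electronic energy above the separated molecules at ωB97M-V/def2-TZVP//B3LYP-D3(BJ)/def2-SVP in the gas phase that comes to 17.5 kcal/mol. With it comes a -41.3 kcal/mol reaction energy in electronic energy between the separate, relaxed molecules of the two sides at ωB97M-V/def2-TZVP//B3LYP-D3(BJ)/def2-SVP in the gas phase. Set against B3LYP-D3(BJ)/def2-SVP, ωB97M-V/def2-TZVP//B3LYP-D3(BJ)/def2-SVP raises the barrier, counted from the separated molecules, by 1.6 kcal/mol, both in electronic energy in the gas phase.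

One level remains, and it differs from the level of the optimisation in both method and basis set. On the same structures the step has a barrier in electronic energy above the separated molecules at ωB97X-D/6-311+G(d,p)//B3LYP-D3(BJ)/def2-SVP in the gas phase that comes to 17.2 kcal/mol. Its energy balance here is a -40.8 kcal/mol reaction energy in electronic energy between the separate, relaxed molecules of the two sides at ωB97X-D/6-311+G(d,p)//B3LYP-D3(BJ)/def2-SVP in the gas phase. Set against B3LYP-D3(BJ)/def2-SVP, ωB97X-D/6-311+G(d,p)//B3LYP-D3(BJ)/def2-SVP raises the barrier, counted from the separated molecules, by 1.3 kcal/mol, both in electronic energy in the gas phase.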